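`COC[C@@]1(C)C[C@@H:8]2[CH:5]=[N:7][C@@:2]1(C)[N:3]=[N:4]2`

A: Two bonds have to break, C2-N3 and N4-C8, and no new connection between atoms has to be made. What changes besides is bond order. C2-N7 rises to a double bond, C8-C5 rises to a double bond, and C5-N7 drops to a single bond. N3-N4 goes from a double bond to the triple bond of dinitrogen.

B: What is left of the bicyclic skeleton?

A: One six-membered ring: C2, N7, C5, C8, the methylene carbon and the quaternary carbon. C2 keeps its methyl group, and the quaternary carbon keeps its methyl and methoxymethyl groups. So `COC[C@@]1(C)C[C@@H]2C=N[C@@]1(C)N=N2` gives `COC[C@@]1(C)CC=CN=C1C` and `N#N`.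

B: Where do the geometries come from?

A: The saddle point and the minima on both sides were optimised at B3LYP-D3(BJ)/def2-SVP. Every other level is a single point on those geometries.

B: Then three things are open. How high is the barrier, how much energy does the loss of dinitrogen release, and how far do those numbers differ from level to level?

A: Take the barrier. The level is B3LYP-D3(BJ)/def2-SVP in the gas phase and the energies are given in electronic energy, unless something else is named; a barrier is counted from the reactant at its lowest located minimum. The calculation places the step at a 7.1 kcal/mol barrier in electronic energy above the reactant at its lowest located minimum at B3LYP-D3(BJ)/def2-SVP in the gas phase.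

B: And the single points?

A: One of them yields a 6.6 kcal/mol barrier in electronic energy above the reactant at its lowest located minimum at B3LYP/6-31G(d)//B3LYP-D3(BJ)/def2-SVP in the gas phase. The next assigns the step a 10.6 kcal/mol barrier in electronic energy above the reactant at its lowest located minimum at PBE0-D3(BJ)/def2-SVP//B3LYP-D3(BJ)/def2-SVP in the gas phase. Another comes to a 9.8 kcal/mol barrier in electronic energy above the reactant at its lowest located minimum at M06-2X/6-31G(d)//B3LYP-D3(BJ)/def2-SVP in the gas phase. The remaining two yield a 10.8 kcal/mol barrier in electronic energy above the reactant at its lowest located minimum at ωB97X-D/6-311+G(d,p)//B3LYP-D3(BJ)/def2-SVP in the gas phase and a 10.4 kcal/mol barrier in electronic energy above the reactant at its lowest located minimum at ωB97M-V/def2-TZVP//B3LYP-D3(BJ)/def2-SVP in the gas phase.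

B: Now the energy of the whole step, from the bicyclic reactant to the ring and dinitrogen.

A: The geometry's own calculation has a -32.6 kcal/mol reaction energy in electronic energy between the separate, relaxed molecules of the two sides at B3LYP-D3(BJ)/def2-SVP in the gas phase. The single points begin with a -36.5 kcal/mol reaction energy in electronic energy between the separate, relaxed molecules of the two sides at B3LYP/6-31G(d)//B3LYP-D3(BJ)/def2-SVP in the gas phase. Next comes a -24.8 kcal/mol reaction energy in electronic energy between the separate, relaxed molecules of the two sides at PBE0-D3(BJ)/def2-SVP//B3LYP-D3(BJ)/def2-SVP in the gas phase. Then the step has a -31.5 kcal/mol reaction energy in electronic energy between the separate, relaxed molecules of the two sides at M06-2X/6-31G(d)//B3LYP-D3(BJ)/def2-SVP in the gas phase. The last two are a -34.2 kcal/mol reaction energy in electronic energy between the separate, relaxed molecules of the two sides at ωB97X-D/6-311+G(d,p)//B3LYP-D3(BJ)/def2-SVP in the gas phase and a -35.4 kcal/mol reaction energy in electronic energy between the separate, relaxed molecules of the two sides at ωB97M-V/def2-TZVP//B3LYP-D3(BJ)/def2-SVP in the gas phase.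

B: Back to the saddle point. How far does each barrier stand from the one at the geometry's own level, taken in the same sequence?

A: In electronic energy in the gas phase, the change from B3LYP-D3(BJ)/def2-SVP to B3LYP/6-31G(d)//B3LYP-D3(BJ)/def2-SVP moves the barrier, counted from the reactant at its lowest located minimum, by 0.5 kcal/mol, which counts as about the same.

B: The next one?

A: In electronic energy in the gas phase, the change from B3LYP-D3(BJ)/def2-SVP to PBE0-D3(BJ)/def2-SVP//B3LYP-D3(BJ)/def2-SVP raises the barrier, counted from the reactant at its lowest located minimum, by 3.4 kcal/mol. For the one after it, in electronic energy in the gas phase, the change from B3LYP-D3(BJ)/def2-SVP to M06-2X/6-31G(d)//B3LYP-D3(BJ)/def2-SVP raises the barrier, counted from the reactant at its lowest located minimum, by 2.6 kcal/mol.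

B: And the last pair?

A: In electronic energy in the gas phase, the change from B3LYP-D3(BJ)/def2-SVP to ωB97X-D/6-311+G(d,p)//B3LYP-D3(BJ)/def2-SVP raises the barrier, counted from the reactant at its lowest located minimum, by 3.7 kcal/mol. To close the list, in electronic energy in the gas phase, the change from B3LYP-D3(BJ)/def2-SVP to ωB97M-V/def2-TZVP//B3LYP-D3(BJ)/def2-SVP raises the barrier, counted from the reactant at its lowest located minimum, by 3.3 kcal/mol.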